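`CC(=O)[CH:2]=[N+:1]=[N-:3].CS[CH:6]=[CH2:5]`

The ring in which the bonds of this cycloaddition change has five atoms: C2, N1 and N3 from the diazo compound `CC(=O)[CH:2]=[N+:1]=[N-:3]`, and C5 and C6 from the vinyl sulfide `CS[CH:6]=[CH2:5]`. In the diazo partner, C2 carries one hydrogen and the acetyl group and is drawn with a double bond to N1, which bears the formal positive charge; N3 is the terminal nitrogen and bears the formal negative charge. In the alkene, C6 carries the methylthio group and C5 is the unsubstituted methylene end. The product `CS[C@@H:6]1[C@H:2](C(C)=O)[N:1]=[N:3][CH2:5]1` is a five-membered ring with two adjacent nitrogen atoms. Two bonds are new in it: C2-C6 forms between the two substituted carbon atoms, and N3-C5 forms between the terminal nitrogen and the methylene carbon. Within the ring, C2-N1 drops to a single bond and C6-C5 drops to a single bond as well. N1 and N3 are drawn doubly bonded on both sides of the equation, and the formal charges are gone in the product. The acetyl and methylthio groups end up on neighbouring ring carbons, and the transition state is of the s-trans type.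

The drawn structures leave several things open. Does the ring close in a single passage or through an intermediate? Where along the bond changes does the energy maximum lie, and how high is it? How long are the two new bonds, and what are their bond orders, at given points of the path?

Two conventions are needed for what comes next. For the bonding, bond orders are Wiberg bond orders in the IAO basis. For the energies, unless something else is named, an energy here is an electronic energy at B3LYP-D3(BJ)/def2-SVP in the gas phase, and a barrier is counted from the complex of the two partners.

On the overall form of the profile, the calculation gives a plain statement: the path runs in one stage.

The two contacts that close the ring, one between carbon atoms and one between nitrogen and carbon, are the things to watch on the reactant side of the maximum. According to the calculation, 27% into the stretch of the path in which the bonds change, the electronic energy at B3LYP-D3(BJ)/def2-SVP in the gas phase stands at 20.0 kcal/mol above the complex of the two partners; C2-C6 is 2.46 Å long (bond order 0.18), N3-C5 is 2.24 Å long (0.22).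

Next comes the question of the maximum itself. In the calculation, the transition state comes at 43% of the stretch of the path in which the bonds change, and judged by how far the bond changes have come, the transition state is early. Its height is, by the calculation, a barrier of 22.8 kcal/mol in electronic energy above the complex of the two partners at B3LYP-D3(BJ)/def2-SVP in the gas phase. A single-point evaluation on the same geometries gives a barrier of 25.8 kcal/mol in electronic energy above the complex of the two partners at ωB97M-V/def2-TZVP//B3LYP-D3(BJ)/def2-SVP in the gas phase.

How far along the stretch does each new bond reach the midpoint of its change? The calculation gives that C2-C6 is half changed at 54% of the stretch of the path in which the bonds change, and that N3-C5 is half changed at 49% of that stretch.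

What remains is the product side of the maximum, where the same two distances and their bond orders can be inspected once again. There the calculation finds that 74% into the stretch of the path in which the bonds change, the electronic energy at B3LYP-D3(BJ)/def2-SVP in the gas phase stands at 10.0 kcal/mol above the complex of the two partners; C2-C6 is 1.97 Å long (bond order 0.72), N3-C5 is 1.78 Å long (0.79).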